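Start with what sits on the reacting atoms in `C[Si](C)(C)Oc1cc[c:8](-[c:2]2[n:7][o:6][c:4](=O)[o:5]2)cc1>>C[Si](C)(C)Oc1cc[c:8]([N:7]=[C:2]=[O:5])cc1.O=[C:4]=[O:6]`: C2 carries a benzene ring through C8, and C4 carries a carbonyl oxygen outside its own ring. As drawn, from left to right, this step is a loss of carbon dioxide from a dioxazolone to an isocyanate (the Lossen type). What is the molecule on the left? It is a dioxazolone, a five-membered ring made of C2, N7, O6, C4 and O5. And the benzene ring? Opposite C8, in the para position, you find a trimethylsilyloxy group: a silicon atom with three methyl groups, tied to the ring through an oxygen.

What stands on the right? You have two molecules: an isocyanate, with the aryl group on N7, and carbon dioxide, made of C4, O6 and the carbonyl oxygen. Which bond is new? Look at C8-N7: the aryl carbon C8 passes from C2 to N7. Which bonds are gone? You count three: C8-C2, N7-O6 and C4-O5. The last two lie in the ring, and losing them cuts it into two pieces, one with C2, N7 and O5, the other with C4 and O6.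

Now look at each atom on the right. N7 has C2 and C8 as its neighbours, where the ring gave it C2 and O6. C2 stands between N7 and O5, with a double bond to each, and C2-O5 rises to a double bond. O6-C4 rises to a double bond as well, which places C4 between two doubly bonded oxygens.

The energies are electronic, in the gas phase; the geometries come from B3LYP-D3(BJ)/def2-SVP and stay the same at both levels; reaction energies are differences between the separate, relaxed molecules of the two sides. The reaction energy of this step is -38.8 kcal/mol at B3LYP-D3(BJ)/def2-SVP, -35.9 kcal/mol at ωB97M-V/def2-TZVP: the reaction energy shifts by +2.9 kcal/mol. In this class, with 256 steps counted, the median shift is +3.1 kcal/mol and eight of ten fall between +2.8 kcal/mol and +3.5 kcal/mol; among those counted, this step lies inside that span. On a further step of the class, add 3.1 kcal/mol to the value at B3LYP-D3(BJ)/def2-SVP, and the result estimates its reaction energy at ωB97M-V/def2-TZVP, usually to within 0.4 kcal/mol, as far as that span reaches from the median; the margin is on the shift between the two levels alone, not on how accurate either level is. For this step the rule yields -38.8 kcal/mol plus 3.1 kcal/mol, that is -35.7 kcal/mol; the value computed at ωB97M-V/def2-TZVP is -35.9 kcal/mol, a gap of 0.2 kcal/mol, inside the margin.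

How often such an estimate holds was counted on some computed cases of the class; for further cases it may hold less often.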